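`C1C[N+:2]([O-:4])=[CH:6]C1.C[C:1](C)=[S:8]`

Which bonds have to be made and broken between C6, S8, O4 and C1 in `C1C[N+:2]([O-:4])=[CH:6]C1.C[C:1](C)=[S:8]>>C[C:1]1(C)[O:4][N:2]2CCC[C@@H:6]2[S:8]1`? Two bonds form: C6-S8 links a ring carbon to the sulfur of the partner molecule, and O4-C1 links the oxygen on the ring nitrogen to the carbon that carries that sulfur.

As drawn, from left to right, this step is a 1,3-dipolar cycloaddition of a nitrone to a thiocarbonyl group.

What does each molecule bring to these bonds? `[O-:4][N+:2]1=[CH:6]CCC1` is a five-membered ring of N2, C6 and three methylene carbons. A double bond joins N2 to C6, and C6 carries one hydrogen. N2 bears a formal positive charge, and O4, bound to it, bears a formal negative charge. `C[C:1](C)=[S:8]` is a thione with three carbons: C1 carries two methyl groups and a double bond to S8.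

What becomes of those two double bonds? C6-N2 drops to a single bond, and S8-C1 drops to a single bond. Neither pair of atoms comes apart. The formal charges on N2 and O4 are gone from the product side.

What stands on the product side? `C[C:1]1(C)[O:4][N:2]2CCC[C@@H:6]2[S:8]1` is one molecule with two five-membered rings fused along the bond between N2 and C6. The new ring consists of C1, O4, N2, C6 and S8. Its carbon between O4 and S8 bears the two methyl groups. C6, at the ring fusion, is drawn as a stereocentre.

The two reaction energies told here are taken between the separate, relaxed molecules of the two sides, as the product side's energy less the reactant side's; everything here is at B3LYP-D3(BJ)/def2-SVP in the gas phase, the geometries and harmonic frequencies too; the class is one in which two molecules become one. A correction of +3.4 kcal/mol leads from this step's reaction energy of -25.1 kcal/mol in electronic energy to -21.7 kcal/mol with zero-point energy. Zero-point energy is what vibrations hold even at absolute zero; two molecules end as one, so free motion has turned into further vibrations, and the product side holds more zero-point energy. Taking every class together, over 22,029 computed steps in which two molecules become one, none larger than 28 non-hydrogen atoms, +4.5 kcal/mol is the median correction, and from +3.4 kcal/mol to +5.6 kcal/mol lie four in five; so a step of no known class is estimated by its electronic reaction energy plus 4.5 kcal/mol, with 1.1 kcal/mol as the margin. That count is mostly of cycloadditions, though, and a whole class of any kind can lie outside its margin. Set apart as this class, 40 counted steps show a median correction of +3.5 kcal/mol, with +2.9 kcal/mol to +4.0 kcal/mol for four in five; this step lies inside that range. The class's rule gives a further step's reaction energy with zero-point energy as its electronic reaction energy plus 3.5 kcal/mol, give or take 0.6 kcal/mol, that range's farthest reach from its median; the two margins come from how far the corrections scatter; the error of the level itself is in neither. For this step the coarser estimate is -20.6 kcal/mol, the computed value -21.7 kcal/mol: 1.1 kcal/mol away, inside the coarser rule's margin of 1.1 kcal/mol. With the class's median instead, -25.1 kcal/mol plus 3.5 kcal/mol makes -21.6 kcal/mol, 0.1 kcal/mol away from the computed -21.7 kcal/mol, inside the class's margin of 0.6 kcal/mol; the nearer estimate is the class's.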